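I start from the drawing, `C/[CH:9]=[CH:3]/[CH2:2][SiH2:7]Cc1ccccc1>>C[C@@H:9]([CH:3]=[CH2:2])[SiH2:7]Cc1ccccc1`: Si7-C9 forms and Si7-C2 breaks. The step drawn here, read from left to right, is a 1,3-silyl shift of an allylsilane. Si7 carries two hydrogens and a benzyl group, and all three stay on it. C2 is a methylene end, C9 carries a methyl group, and C3 stands between them. C2-C3 rises to a double bond and C3-C9 drops to a single bond. So the double bond moves along the three-carbon chain while Si7 passes from one end of that chain to the other. C9 ends up bearing four different groups.

I commit to a list of questions. How long are the two contacts to silicon at the saddle point? Has one bond come further than the other? Where between reactant and product does the saddle point lie? How high is it, and where does the step end?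

Geometry comes next. The saddle point has a single imaginary frequency of 426i cm-1. The optimised structure has 2.33 Å for Si7-C9 and 2.34 Å for Si7-C2 at the transition state. My two reference distances are Si7-C2 measuring 1.90 Å at the reactant end of the path and Si7-C9 measuring 1.91 Å at the product end of the path.

Now I want progress. The charges are IAO charges and the bond orders are of Wiberg's kind, in the IAO basis, at B3LYP-D3(BJ)/def2-SVP. The saddle point carries a bond order of 0.26 for Si7-C9 at the transition state and a bond order of 0.25 for Si7-C2. Si7-C9 has made 28% of its change in bond order, and Si7-C2 has made 75% of its change in bond order. Si7-C2 is further along than Si7-C9 at the transition state. Inside the carbon chain I read a bond order of 1.28 for C2-C3 at the transition state and a bond order of 1.30 for C3-C9. On average the two forming and breaking bonds stand at 51% of their change in bond order, and the transition state is central. Along the path the bonds change in one stage.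

What happens to the charge on the migrating silicon? I set 0.80 e on Si7 at the reactant end of the path beside 0.90 e on Si7 at the transition state. At the receiving carbon I set -0.14 e on C9 at the reactant end of the path beside -0.27 e on C9 at the transition state.

Now the height. What follows is electronic energy at ωB97M-V/def2-TZVP on geometries from B3LYP-D3(BJ)/def2-SVP in the gas phase wherever nothing else is named, with each barrier counted from the reactant at its lowest located minimum. The climb to the saddle point comes out as a 51.1 kcal/mol barrier in electronic energy above the reactant at its lowest located minimum at ωB97M-V/def2-TZVP//B3LYP-D3(BJ)/def2-SVP in the gas phase. And the end of the step? The calculation puts it at a 3.4 kcal/mol reaction energy in electronic energy between the separate, relaxed molecules of the two sides at ωB97M-V/def2-TZVP//B3LYP-D3(BJ)/def2-SVP in the gas phase.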